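`CC(C)(C)[C:9]#[N+:1][S-:4].FC(F)(F)[C:2]#[CH:3]`

Look at what has to happen here: C9-C2 and S4-C3 have to form, and nothing has to break. C9-N1 and C2-C3 are drawn as triple bonds in the reactants and stand in the ring of the product. Two open molecules give one five-membered ring. Take the tert-butyl member, `CC(C)(C)[C:9]#[N+:1][S-:4].FC(F)(F)[C:2]#[CH:3]>>CC(C)(C)[c:9]1[n:1][s:4][cH:3][c:2]1C(F)(F)F`, and set beside it the methyl member, `C[C:9]#[N+:1][S-:4].FC(F)(F)[C:2]#[CH:3]>>C[c:9]1[n:1][s:4][cH:3][c:2]1C(F)(F)F`.

What is the one change? The trifluoromethyl partner stays the same, and the group on C9 is tert-butyl in one member and methyl in the other. Where does that group sit? Directly on C9, an atom that gains a bond, the new C9-C2. You now have questions to put. What does the swap do to the barrier? What does it do at the transition state? And where does each member end?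

Start with the barrier. For the energies, unless something else is named, an energy here is an electronic energy at ωB97M-V/def2-TZVP on geometries from B3LYP-D3(BJ)/def2-SVP in the gas phase, and a barrier is counted from the separated molecules. Going from the methyl member to the tert-butyl member raises the barrier in electronic energy above the separated molecules at ωB97M-V/def2-TZVP//B3LYP-D3(BJ)/def2-SVP in the gas phase by 2.1 kcal/mol, from 5.8 kcal/mol to 7.9 kcal/mol.

Now the transition states, and you judge them for yourself. For the bonds and atoms, bond orders are Wiberg bond orders in the IAO basis and charges are IAO charges, at B3LYP-D3(BJ)/def2-SVP. Where on the path does each member stand? The transition state is early in both members.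

The group stands on C9, and the new bond at that atom is C9-C2. How far has it come, how far has S4-C3 come, and what charges do the carbons carry? The two members are about the same in the mean share of their change in bond order that the two forming bonds have made, the charge on C9, the charge on C2 and the charge on C3, all at the transition state.

Turn to the sulfur end of S4-C3. What charge does S4 carry? The calculation places a charge of 0.04 e on S4 at the transition state of the methyl member and a charge of 0.06 e on S4 at the transition state of the tert-butyl member.

How evenly do the two new bonds change in each member? You find a synchronicity of 0.87 at the transition state of the methyl member and a synchronicity of 0.82 at the transition state of the tert-butyl member.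

Now the end of the path. The reaction energy in electronic energy between the separate, relaxed molecules of the two sides at ωB97M-V/def2-TZVP//B3LYP-D3(BJ)/def2-SVP in the gas phase for the tert-butyl member, -88.9 kcal/mol, is higher than that for the methyl member, -92.8 kcal/mol.

One last question: how far does the effect on the barrier hang on the method? The barrier in electronic energy above the separated molecules at B3LYP-D3(BJ)/def2-SVP in the gas phase for the methyl member, 1.2 kcal/mol, is lower than that for the tert-butyl member, 2.4 kcal/mol.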